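`CCC[C:1]([CH:6]=[CH2:3])=[N+:9]=[N-:5]`

The one bond that has to be made is C3-N5, between the terminal carbon of the vinyl group and the terminal nitrogen of the diazo group, in `CCC[C:1]([CH:6]=[CH2:3])=[N+:9]=[N-:5]>>CCC[C:1]1=[CH:6][CH2:3][N:5]=[N:9]1`. Alongside it, C3-C6 and C1-N9 drop to single bonds and C6-C1 rises to a double bond. N9-N5 is drawn as a double bond on both sides. No bond has to break outright.

Read the left side atom by atom. C1 carries the propyl chain, the vinyl group through C6, and the diazo group through N9. C6 bears one hydrogen and C3 bears two. N9 has the formal plus charge and N5 the formal minus charge. On the right side these formal charges are gone, and C1, C6, C3, N5 and N9 stand in one ring, with C3 as its methylene carbon and the propyl chain on C1. The ring of the product has five atoms.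

The step drawn here, read from left to right, is a 1,5-electrocyclisation of a vinyldiazo compound to a 3H-pyrazole.

The structures leave the course of the step open, and the calculation takes over here: unless something else is named, an energy here is an electronic energy at B3LYP-D3(BJ)/def2-SVP in the gas phase, and a barrier is counted from the minimum at the reactant end of the path. The bond orders are of Wiberg's kind, in the IAO basis. How far apart do C3 and N5 stand at the opening of the stretch in which the bonds change, and what is the energy there? At 3% of the stretch of the path in which the bonds change the electronic energy at B3LYP-D3(BJ)/def2-SVP in the gas phase is 13.8 kcal/mol above the minimum at the reactant end of the path, with C3-N5 at 2.59 Å (bond order 0.14).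

The atoms to watch at the top of the climb are C3, C6 and C1. Where on the stretch does the transition state lie? The transition state comes at 40% of the stretch of the path in which the bonds change. Judged by how far the bond changes have come, the transition state is early.

How high does that saddle point stand above the vinyldiazo reactant? The calculation finds a barrier in electronic energy above the minimum at the reactant end of the path at B3LYP-D3(BJ)/def2-SVP in the gas phase that comes to 24.3 kcal/mol. Beside it stands a barrier in electronic energy above the minimum at the reactant end of the path at ωB97M-V/def2-TZVP//B3LYP-D3(BJ)/def2-SVP in the gas phase that comes to 24.3 kcal/mol.

At what place on the stretch does C3-N5 pass the midpoint of its change? C3-N5 reaches half of its change at 49% of the stretch of the path in which the bonds change.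

How many stages does the path have? The path runs in one stage.

What are the energy and the bond C3-N5 toward the close of the stretch? At 95% of the stretch of the path in which the bonds change the electronic energy at B3LYP-D3(BJ)/def2-SVP in the gas phase is 2.5 kcal/mol below the minimum at the reactant end of the path, with C3-N5 at 1.63 Å (bond order 0.94). At 95% of that stretch the path is not yet at its end: the energy there lies 6.0 kcal/mol above the minimum at the product end of the path. The calculation gives a -8.5 kcal/mol reaction energy in electronic energy between the minima at the two ends of the path at B3LYP-D3(BJ)/def2-SVP in the gas phase. On the same geometries the more reliable ωB97M-V/def2-TZVP gives this step a reaction energy of -15.8 kcal/mol.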